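The groups on the reacting atoms can be read straight off the drawing: `C[CH:2](C)[S:7][S@@:5](c1ccccc1F)=[O:1]>>C[C:2](C)=[S:7].Fc1ccccc1[S:5][OH:1]`. As drawn, from left to right, this step is a syn elimination of a thiosulfinate over five centres, giving a thiocarbonyl compound and a sulfenic acid. On the left, C2 carries two methyl groups and one hydrogen, H2, and is bonded to S7. S7 has two neighbours, C2 and S5. S5 carries O1 through a double bond, and also a phenyl ring with a fluorine ortho to S5; as drawn, S5 is a stereocentre. O1 bears nothing besides S5. The chain through C2, S7 and S5 links H2 to O1, and at the saddle point these reacting atoms form a ring of five atoms. Of the bonds, H2-O1 forms, while H2-C2 and S7-S5 break. C2-S7 rises to a double bond and S5-O1 drops to a single bond. On the right, S7 is a terminal sulfur on C2, O1 is a hydroxyl group on S5, and S5 is a stereocentre no longer. One level throughout, B3LYP-D3(BJ)/def2-SVP, gas phase, geometries and harmonic frequencies included; in this class one molecule passes through the saddle point; each barrier is taken from the reactant at its lowest located minimum. Vibrations keep half a quantum each even at absolute zero: the zero-point energy; its change on the way to the saddle point goes into the barrier. This step has an electronic barrier of 16.8 kcal/mol; with zero-point energy it stands at 12.9 kcal/mol: a correction of -3.9 kcal/mol. Among 96 steps of this class the correction runs from -3.9 kcal/mol to -3.3 kcal/mol in four cases of five, with -3.5 kcal/mol as its median; the step told here lies at the lower end of that range. Expect a further step's barrier with zero-point energy to be its electronic barrier less 3.5 kcal/mol, with a margin of 0.4 kcal/mol, as in at least four of five counted steps of the class. For this step the median correction gives 13.3 kcal/mol, the computed barrier 12.9 kcal/mol: a gap of 0.4 kcal/mol, inside the margin. The def2-SVP basis is too small for the bonds of oxidised sulfur. B3LYP-D3(BJ)/def2-SVP puts this step's electronic barrier too low: on the same geometries ωB97M-V/def2-TZVP gives 29.4 kcal/mol.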